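The bonds to be made and broken stand in `C[C:4](=O)[O:2]/[C:6](C)=[N:3]/C1CCC1>>C[C:4](=O)[N:3](C1CCC1)[C:6](C)=[O:2]`: N3-C4 forms and O2-C4 breaks. As drawn, from left to right, this step is a Mumm rearrangement. The reactant is one neutral molecule, and the whole change happens within it. Its acetyl group consists of C4, a methyl group and a carbonyl oxygen, and this group is attached through O2 to C6. Besides O2, C6 carries a second methyl group and a double bond to N3. N3 in turn carries a cyclobutyl group, a four-membered carbon ring attached through one of its ring carbons. The reacting atoms therefore form an open chain that runs C4, O2, C6, N3, with the acetyl carbon at one end and the nitrogen at the other. N3 has no bond to C4 in the reactant, and it bears no hydrogen; neither does O2. C4 is the atom that changes partners: it holds O2 on the left of the arrow and N3 on the right. C6 keeps both of its partners, and the bond orders change: C6-O2 rises to a double bond and C6-N3 drops to a single bond. Neither methyl group, nor the carbonyl oxygen on C4, nor the cyclobutyl ring takes part in any of these changes. The product is an imide, an isomer of the reactant, whose new bond is N3-C4: N3 now bears the cyclobutyl group and two acetyl groups, and O2 is now the carbonyl oxygen of C6. Counted from the reactant at its lowest located minimum: electronic energies, gas phase, geometries from B3LYP-D3(BJ)/def2-SVP throughout. 17.7 kcal/mol at B3LYP-D3(BJ)/def2-SVP, 19.4 kcal/mol at ωB97M-V/def2-TZVP: this step's barrier moves by +1.7 kcal/mol between the two. For that change the class's median is +1.9 kcal/mol over 96 steps computed alike; eight of ten lie between +0.8 kcal/mol and +2.7 kcal/mol; this step lies inside that span. Add the class's median to a barrier at B3LYP-D3(BJ)/def2-SVP: in eight of ten or more of these steps the sum lay within 1.1 kcal/mol of the barrier at ωB97M-V/def2-TZVP; on a next step of the class allow for as much. This step's own sum, 19.6 kcal/mol, misses its barrier at ωB97M-V/def2-TZVP by 0.2 kcal/mol: within the allowance; without the median added the miss is 1.7 kcal/mol; this step is one of the 96 steps counted.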